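Take `O=[N+]([O-])c1cccc(-[c:8]2[n:3][n:4][cH:6][n:1][n:7]2)c1.CO[C:10]#[CH:5]>>CO[C:10]1=[CH:5][C@@:8]2(c3cccc([N+](=O)[O-])c3)[N:3]=[N:4][C@@H:6]1[N:1]=[N:7]2` and tell me which bonds have to be made and which broken, starting with C8-C5 and C6-C10. The step drawn here, read from left to right, is a Diels-Alder reaction of an azine with an alkyne. Both of those bonds are new on the product side, and no pair of atoms bonded on the left is parted on the right. What are the molecules on the left? `O=[N+]([O-])c1cccc(-[c:8]2[n:3][n:4][cH:6][n:1][n:7]2)c1` has a six-membered ring of four nitrogens and two carbons, running C8, N3, N4, C6, N1, N7 and back to C8. C6 carries a hydrogen, and C8 carries a benzene ring with a nitro group meta to that link. `[CH:5]#[C:10]OC` is an alkyne with C10 and C5 at its two ends: C10 carries a methoxy group and C5 a hydrogen. And on the right? You have one molecule, `CO[C:10]1=[CH:5][C@:8]2(c3cccc([N+](=O)[O-])c3)[N:7]=[N:1][C@H:6]1[N:4]=[N:3]2`, a bicycle with C8 and C6 as its bridgeheads and three bridges of two atoms each: N3 and N4, N7 and N1, C5 and C10. C8-C5 joins the ring carbon bearing the nitrophenyl group to the alkyne carbon bearing hydrogen. C6-C10 joins the ring carbon bearing hydrogen to the alkyne carbon bearing the methoxy group. What happens inside the old ring? C8-N3, C8-N7, N4-C6 and N1-C6 each drop to a single bond. N3-N4 and N7-N1 each rise to a double bond. C5-C10, triple on the left, is a double bond on the right. One set of geometries, optimised at B3LYP-D3(BJ)/def2-SVP, serves both levels; all energies are electronic energies in the gas phase; reaction energies are differences between the separate, relaxed molecules of the two sides. This step's reaction energy is -44.5 kcal/mol at B3LYP-D3(BJ)/def2-SVP and -40.8 kcal/mol at B3LYP-D3(BJ)/def2-TZVP: a shift of +3.7 kcal/mol. Among the 182 steps counted for this class, the same change of level shifts the reaction energy by +5.2 kcal/mol in the median, by +4.1 kcal/mol to +6.1 kcal/mol in eight of ten; among those counted, this step lies under that span. As to a further step of the class, its reaction energy at B3LYP-D3(BJ)/def2-SVP plus 5.2 kcal/mol stands for the one at B3LYP-D3(BJ)/def2-TZVP, usually to within 1.1 kcal/mol, that span's farthest reach from its median; it is the shift's spread that the margin measures: how near either level comes to the true value is another matter. This step by the rule: -44.5 kcal/mol plus 5.2 kcal/mol comes to -39.3 kcal/mol; at B3LYP-D3(BJ)/def2-TZVP the calculation gives -40.8 kcal/mol, a gap of 1.5 kcal/mol, outside the margin; if the 5.2 kcal/mol is left out, the gap comes to 3.7 kcal/mol.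

How often such an estimate holds was counted on some computed cases of the class; for further cases it may hold less often.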